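`N#CC[N:5]=[N+:3]=[N-:6].C[C:9]#[C:1]c1ccc(Br)cc1`

Two bonds have to be made, N5-C9 and N6-C1, and none has to be broken: `N#CC[N:5]=[N+:3]=[N-:6].C[C:9]#[C:1]c1ccc(Br)cc1>>C[c:9]1[n:5](CC#N)[n:3][n:6][c:1]1-c1ccc(Br)cc1`. Each atom on the left stays on the right. The step drawn here, read from left to right, is a 1,3-dipolar cycloaddition of an azide to an alkyne.

I read it the way I read any scheme at the bench, atom by atom. The azide is `N#CC[N:5]=[N+:3]=[N-:6]`: N5 carries the cyanomethyl group and is tied to N3, the middle nitrogen, which bears the formal plus charge, and N6 is the end nitrogen with the formal minus charge. The alkyne is `C[C:9]#[C:1]c1ccc(Br)cc1`: C9 carries the methyl group and C1 carries the bromophenyl ring. So the drawing pairs the nitrogen that holds the cyanomethyl group with the carbon that holds the methyl group, and the end nitrogen with the carbon that holds the aryl ring.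

The product is `C[c:9]1[c:1](-c2ccc(Br)cc2)[n:6][n:3][n:5]1CC#N`. It holds a five-membered ring made of three nitrogens in a row and two carbons, with the methyl group and the bromophenyl ring on neighbouring ring carbons and the cyanomethyl group on a ring nitrogen. C9-C1 is drawn as a triple bond in the alkyne and as a ring bond in the product; N3-N6 is drawn as a double bond in the azide and as a ring bond in the product.

What I want from the calculation is plain: a place for the transition state, a height for the barrier, and a reading of how far the bond changes have come there.

Unless something else is named, barriers are counted from the complex of the two partners and given in electronic energy, in the gas phase, at B3LYP-D3(BJ)/def2-SVP. The bond orders are of Wiberg's kind, in the IAO basis.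

Put a ruler on N5-C9 and N6-C1: 3% of the way along the stretch of the path in which the bonds change, the electronic energy at B3LYP-D3(BJ)/def2-SVP in the gas phase lies 17.0 kcal/mol above the complex of the two partners; N5-C9 measures 2.48 Å (bond order 0.07), N6-C1 measures 2.52 Å (0.07).

Where does the transition state lie? The transition state comes at 28% of the stretch of the path in which the bonds change.

How high does it stand? The climb comes out as a 22.1 kcal/mol barrier in electronic energy above the complex of the two partners at B3LYP-D3(BJ)/def2-SVP in the gas phase. Beside it stands a 25.5 kcal/mol barrier in electronic energy above the complex of the two partners at ωB97M-V/def2-TZVP//B3LYP-D3(BJ)/def2-SVP in the gas phase.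

How far have the bond changes come at that point? Judged by how far the bond changes have come at the transition state, 21% on average (under 40% early, over 60% late), the transition state is early; the per cent of the stretch says where it lies on the way, which is another measure. Along the path the bonds change in one stage.

Then N5-C9 and N6-C1 again: 50% of the way along the stretch of the path in which the bonds change, the electronic energy at B3LYP-D3(BJ)/def2-SVP in the gas phase lies 15.2 kcal/mol above the complex of the two partners; N5-C9 measures 2.00 Å (bond order 0.53), N6-C1 measures 1.94 Å (0.59).

The path goes on beyond the point at 50% of that stretch: the energy there is still 80.7 kcal/mol above the minimum at the product end of the path. For the whole step the calculation gives a reaction energy of -65.5 kcal/mol in electronic energy between the minima at the two ends of the path at B3LYP-D3(BJ)/def2-SVP in the gas phase.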